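Let us put the step on the board: `CC(C)C[C:4](/[CH:9]=[C:8](/C)[O:1][SiH3:7])=[O:3]>>CC(C)C/[C:4](=[CH:9]/[C:8](C)=[O:1])[O:3][SiH3:7]`. The forecaster thought at once of silicon passing from O1 to O3 inside the one molecule.

Let us stay with the drawing for a moment and read it atom by atom. On the left of the arrow, Si7 bears three hydrogens and sits on O1. O1 is joined to C8, which carries the methyl group and a double bond to C9. C9 bears one hydrogen and is joined to C4, which carries the isobutyl group and a double bond to O3. The chain runs O1, C8, C9, C4, O3, so the two oxygens stand at its two ends. On the right of the arrow, Si7 sits on O3. O3-Si7 forms and O1-Si7 breaks. Along the chain, C4-C9 rises to a double bond and C8-O1 rises to a double bond. O3-C4 drops to a single bond, and so does C9-C8.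

The step drawn here, read from left to right, is a 1,5-shift of a silyl group between the two oxygens of a silyl enol ether of a 1,3-dicarbonyl compound.

Now we follow the forecaster through the structures. The forecaster pictured the two oxygens held in a planar array through C8, C9 and C4. The forecaster reasoned that silicon should cross through a cyclic transition state, bonded to both oxygens at once. The forecaster argued that the backbone should simply redistribute its double bonds as silicon slides across. The forecaster judged both ends to be oxygens of nearly identical electronic character. The forecaster concluded that the transition state should lie midway, with the two contacts nearly equal and the forming one a shade longer. The forecaster expected both contacts to be stretched beyond a normal single bond of silicon to oxygen, since five-coordinate silicon would share its bonding between two ligands. The forecaster assumed that an unsubstituted silyl group in a preorganized chelating geometry should pay only a small entropic cost. The forecaster reasoned that a smooth redistribution of bonding should ask for less free energy than a genuine bond rupture.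

Now we turn to the calculation, and we begin with the contact that breaks. The computed path starts with O1-Si7 at 1.73 Å at the reactant end of the path. At the saddle point we find O1-Si7 at 1.90 Å at the transition state. The forecast of 1.95 Å for O1-Si7 is 0.05 Å longer than the calculated value and counts as a hit.

Next we take the contact that forms. The optimised saddle point has O3-Si7 at 1.90 Å. The forecast of 1.98 Å for O3-Si7 is 0.08 Å longer than the calculated value and counts as a hit. The path ends with O3-Si7 at 1.72 Å at the product end of the path. Let us set the two contacts side by side on the board. O3-Si7 at the transition state, 1.90 Å, and O1-Si7, 1.90 Å, are about the same.

Lengths give us the geometry, and we want the bonding as well. Charges are IAO charges and bond orders are Wiberg bond orders in the IAO basis, at B3LYP-D3(BJ)/def2-SVP. For the two contacts to silicon, the saddle point carries an O3-Si7 bond order of 0.48 at the transition state and an O1-Si7 bond order of 0.48. In the carbon backbone we have a C4-C9 bond order of 1.35 and a C9-C8 bond order of 1.36. The two carbon-oxygen bonds show a C8-O1 bond order of 1.39 and an O3-C4 bond order of 1.39. Let us now write the progress of each contact. O3-Si7 stands at 60% of its change in bond order, and O1-Si7 stands at 40% of its change in bond order. On average the two forming and breaking bonds stand at 50% of their change in bond order. Beside that we write a synchronicity of 0.80 at the transition state. On the look of the transition state, the blind forecast that the transition state would be central holds: this is a central transition state.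

The charges go up next, each beside its reactant value. The two oxygens begin with -0.53 e on O1 at the reactant end of the path and -0.44 e on O3. At the saddle point they carry -0.47 e on O1 at the transition state and -0.47 e on O3. Silicon has 0.86 e on Si7 at the reactant end of the path, and then 0.85 e on Si7 at the transition state.

That leaves the energies, the last thing we need on the board. Energies are given in free energy (harmonic, 1 M) at ωB97M-V/def2-TZVP//B3LYP-D3(BJ)/def2-SVP in the gas phase, unless something else is named, and a barrier is counted from the reactant at its lowest located minimum. Across the arrow, the step comes with a reaction energy of -0.6 kcal/mol in free energy (harmonic, 1 M) between the separate, relaxed molecules of the two sides at ωB97M-V/def2-TZVP//B3LYP-D3(BJ)/def2-SVP in the gas phase. To make the crossing, the molecule faces a 5.6 kcal/mol barrier in free energy (harmonic, 1 M) above the reactant at its lowest located minimum at ωB97M-V/def2-TZVP//B3LYP-D3(BJ)/def2-SVP in the gas phase. The blind forecast of 18.0 kcal/mol for the barrier in free energy (harmonic, 1 M) above the reactant at its lowest located minimum at ωB97M-V/def2-TZVP//B3LYP-D3(BJ)/def2-SVP in the gas phase lies 12.4 kcal/mol over the calculated value.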